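We start with what sits on the reacting atoms in `Fc1ccccc1C[C:1]#[CH:6].C[BH:5]C>>C[B:5](C)[C:1](Cc1ccccc1F)=[CH2:6]`. C1 is the inner alkyne carbon; it carries a methylene group, and that methylene group links it to a benzene ring with a fluorine next to the point of attachment. C6 is the terminal alkyne carbon, with its one hydrogen. On the other side, B5 carries two methyl groups and H5. The step drawn here, read from left to right, is a hydroboration of an alkyne by a free monomeric borane, boron and hydrogen adding to one side over four centres. Three bonds are drawn to change: C1-B5 forms, C6-H5 forms, and B5-H5 breaks.

What would we say from these drawings alone? The forecaster pictured the empty orbital on boron engaging the alkyne pi system. Boron should approach C1, and the forecaster mistakenly had the pi electrons shift toward C6, though in such an addition they shift toward C1 and boron. The hydrogen on boron would then be handed over to C6. The forecaster expected C1-B5 to change before B5-H5 along the path. The forecaster reasoned that a strongly exothermic step should have an early transition state. The forecaster judged that the two methyl groups on boron would not raise the barrier much, and it guessed a figure from there. The forecaster assumed that the two events would pass through a single saddle point, so the path should run in one stage.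

Now to the calculated path. We fix our terms here: unless something else is named, an energy here is an electronic energy at B3LYP-D3(BJ)/def2-SVP in the gas phase, and a barrier is counted from the complex of the two partners. The charges are IAO charges and the bond orders are of Wiberg's kind, in the IAO basis. We keep our eyes on C1-B5, C6-H5 and B5-H5, the three bonds on the board, and in the calculation at 25% of the stretch of the path in which the bonds change the electronic energy at B3LYP-D3(BJ)/def2-SVP in the gas phase is 4.2 kcal/mol above the complex of the two partners, with C1-B5 at 2.01 Å (bond order 0.34), C6-H5 at 2.12 Å (0.04), B5-H5 at 1.23 Å (0.88).

Where does the transition state lie? The transition state comes at 42% of the stretch of the path in which the bonds change. The blind forecast that the transition state would be early holds: the three forming and breaking bonds have made 28% of their change in bond order at the transition state, on average: by that measure (under 40% early, over 60% late) it is early; where it lies on the way, in per cent of the stretch, is another measure.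

How high is that saddle point? The calculation gives a barrier in electronic energy above the complex of the two partners at ωB97M-V/def2-TZVP//B3LYP-D3(BJ)/def2-SVP in the gas phase that comes to 5.7 kcal/mol, and beside it stands a barrier in electronic energy above the complex of the two partners at B3LYP-D3(BJ)/def2-SVP in the gas phase that comes to 5.1 kcal/mol. The blind forecast of 10.0 kcal/mol for the barrier in electronic energy above the complex of the two partners at B3LYP-D3(BJ)/def2-SVP in the gas phase lies 4.9 kcal/mol over the calculated value.

Next comes the sequence of the bonds on the board. Do they change together, or one after the other? Along the path C6-H5 lags behind C1-B5. In numbers, C1-B5 reaches half of its change at 43% of the stretch of the path in which the bonds change, and C6-H5 reaches half of its change at 59% of that stretch. The blind forecast that C1-B5 would change before B5-H5 along the path has the numbers leaning for it: the bond orders early on the path put C1-B5 ahead, though the lead is not wide enough on every measure for a firm call.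

Then the shape of the path: the forecast that the path would run in one stage holds: the path has a single stage.

Our second point of the path again concerns C1-B5, C6-H5 and B5-H5: at 98% of the stretch of the path in which the bonds change the electronic energy at B3LYP-D3(BJ)/def2-SVP in the gas phase is 30.3 kcal/mol below the complex of the two partners, with C1-B5 at 1.55 Å (bond order 0.94), C6-H5 at 1.11 Å (0.92), B5-H5 at 2.17 Å (0.03). At 98% of that stretch the path is not yet at its end: the energy there lies 18.0 kcal/mol above the minimum at the product end of the path. The step carries a reaction energy of -48.3 kcal/mol in electronic energy between the minima at the two ends of the path at B3LYP-D3(BJ)/def2-SVP in the gas phase.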